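`COC(=O)c1ccc([C:9]2=[C:7](C#N)[C:10](=[O:2])[C:4](=[O:1])[O:8]2)cc1>>COC(=O)c1ccc([C:9]([C:7](C#N)=[C:10]=[O:2])=[O:8])cc1.[C-:4]#[O+:1]`

`CCC[C:9]1=[C:7](C#N)[C:10](=[O:2])[C:4](=[O:1])[O:8]1>>CCC[C:9]([C:7](C#N)=[C:10]=[O:2])=[O:8].[C-:4]#[O+:1]`

The pair shown is made of two reactions of a single class: from left to right as drawn, a loss of carbon monoxide from a furan-2,3-dione to an alpha-oxoketene each time.

Same in both: a five-membered ring with one oxygen, two adjacent carbonyl groups and a ring double bond. The labels serve both reactions: the ring runs O8, C4, C10, C7, C9, with the ring double bond C7-C9, O1 on C4, O2 on C10 and the cyano group on C7. Left-hand side: one molecule, the ring compound. Right-hand side: two molecules, the open-chain alpha-oxoketene and carbon monoxide, the latter made of C4 and O1. Two bonds break, O8-C4 and C4-C10, and that opens the ring and removes C4 from the chain. No bond appears between atoms that are unbonded on the left. O8-C9 rises to a double bond, making O8 a carbonyl oxygen on C9. C10-C7 rises to a double bond, giving the ketene unit with O2 at its end. C7-C9 drops to a single bond. C4-O1, a double bond on the left, is the triple bond of carbon monoxide on the right, with a formal charge on each atom.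

The one change is the group on C9. The 4-(methoxycarbonyl)phenyl member carries a benzene ring there, bonded to C9 through one ring carbon, with the ester group para to that carbon. The propyl member carries a straight three-carbon chain, bonded to C9 through its terminal carbon. C9 is an atom whose bonds change, so on each side the group sits directly on such an atom, and it is next to O8 and C7.

For both members the reaction energy is taken between the separate, relaxed molecules of the two sides, right-hand side less left-hand side; neither the kind of energy nor the level changes: each number is an electronic reaction energy at B3LYP-D3(BJ)/def2-SVP; structures are not part of the comparison: reactants and products are the gas-phase ones in both media; a difference of 1.0 kcal/mol or less is too close to call; above that, the lower reaction energy is the more negative or less positive one.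

The 4-(methoxycarbonyl)phenyl member's reaction energy in the gas phase amounts to 26.7 kcal/mol, the propyl member's to 23.2 kcal/mol: the propyl member is lower in reaction energy by 3.5 kcal/mol.

In a conductor-like polarizable continuum model of toluene the 4-(methoxycarbonyl)phenyl member shows a reaction energy of 27.6 kcal/mol, the propyl member one of 24.6 kcal/mol; the propyl member's reaction energy is the lower of the two, by 3.0 kcal/mol.

The difference, the propyl member's reaction energy less the 4-(methoxycarbonyl)phenyl member's, is what a formal exchange would cost or give: the propyl member's reaction forwards together with the 4-(methoxycarbonyl)phenyl member's backwards.

From the gas phase to the conductor-like model of toluene, +0.9 kcal/mol is the shift of the 4-(methoxycarbonyl)phenyl member's reaction energy and +1.4 kcal/mol that of the propyl member's; the difference reads -3.5 kcal/mol in the gas phase and -3.0 kcal/mol in the conductor-like model of toluene and so changes by 0.5 kcal/mol.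

The count for this class covers 341 pairs built from 235 reactions: signs aside, the median is 0.9 kcal/mol for a reaction energy's shift and 0.2 kcal/mol for a difference's change, and 0.5 kcal/mol bounds the change in eight pairs out of ten; ranking is possible in the gas phase for 196 pairs: in the conductor-like model of toluene the ranking comes out the same in 190, opposite in none, too close to call in 6; this pair was itself counted.

If the pair is a new one of this class, take the difference in the conductor-like model of toluene to be its value in the gas phase: within 0.5 kcal/mol of that value eight times out of ten; the lower member stays the lower in 190 of 196 pairs that can be ranked; for a single reaction energy the median shift is 0.9 kcal/mol, two times the difference's 0.2 kcal/mol or more; the accuracy of the continuum model is not what these counts test.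

This pair's own difference changes by 0.5 kcal/mol between the two settings, within the rule's 0.5 kcal/mol; the ranking is the same both times: the propyl member lies lower in the gas phase and in the conductor-like model of toluene.

How often such an estimate holds was counted on some computed cases of the class; for further cases it may hold less often.

B3LYP-D3(BJ)/def2-SVP puts the gas-phase reaction energies too high: on the same geometries ωB97M-V/def2-TZVP gives +16.9 kcal/mol for the 4-(methoxycarbonyl)phenyl member and +15.4 kcal/mol for the propyl member. In toluene, by the same solvent shifts as above, they become +17.8 kcal/mol for the 4-(methoxycarbonyl)phenyl member and +16.8 kcal/mol for the propyl member, so there the two reaction energies are too close to rank.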